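What can be read off the drawings before any energy is asked for? In `[O-:2][N+:1]#[C:8]C(F)(F)F` the carbon C8 carries a trifluoromethyl group and is triply bonded to N1, which bears the positive formal charge; O2 bears the negative one. In `[CH2:9]=[CH:5]COC` the carbon C5 carries a methoxymethyl group, and C9 is an unsubstituted methylene end. The product `COC[C@@H:5]1[CH2:9][O:2][N:1]=[C:8]1C(F)(F)F` is a five-membered ring. To reach it, C8-C5 forms and O2-C9 forms, while C5-C9 drops to a single bond and N1-C8 drops to a double bond.

How high should the climb be? The forecaster reasoned that the trifluoromethyl group would pull electron density out of the three-atom partner and make it a strong electrophile. It reasoned that the filled pi orbital of the alkene should then interact well with the vacant orbital of that partner. The forecaster thought, probably mistakenly, that a linear partner would pay only a small price in distortion (such a partner has to bend, and that bending is usually the main distortion cost). From this it expected a barrier below that of an alkyl analogue.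

And the reaction energy? The forecaster argued that two pi bonds would be traded for two sigma bonds in an unstrained ring, and that the release of energy should be large. It expected some extra release from the loss of the formal charge separation.

A number means nothing until its convention is fixed: barriers are counted from the separated molecules; unless something else is named they are given in electronic energy, in the gas phase, at ωB97M-V/def2-TZVP//B3LYP-D3(BJ)/def2-SVP. With that settled, the saddle point has a barrier of 10.2 kcal/mol in electronic energy above the separated molecules at ωB97M-V/def2-TZVP//B3LYP-D3(BJ)/def2-SVP in the gas phase. On the climb, the blind forecast of 13.0 kcal/mol for the barrier in electronic energy above the separated molecules at ωB97M-V/def2-TZVP//B3LYP-D3(BJ)/def2-SVP in the gas phase was 2.8 kcal/mol too high. For the two sides of the reaction, the blind forecast of -52.0 kcal/mol for the reaction energy in electronic energy between the separate, relaxed molecules of the two sides at ωB97M-V/def2-TZVP//B3LYP-D3(BJ)/def2-SVP in the gas phase was 5.2 kcal/mol too high.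

What do other levels make of the same geometries? On the geometries optimised at B3LYP-D3(BJ)/def2-SVP, the saddle point's and those of the minima on both sides, the barrier in electronic energy above the separated molecules in the gas phase comes to 5.2 kcal/mol at B3LYP-D3(BJ)/def2-SVP, 3.2 kcal/mol at B3LYP-D3(BJ)/6-31G(d), 12.7 kcal/mol at M06-2X/def2-TZVP, 8.9 kcal/mol at ωB97X-D/def2-SVP and 10.2 kcal/mol at ωB97M-V/def2-TZVP. Against the geometry's own level, in electronic energy in the gas phase, the change from B3LYP-D3(BJ)/def2-SVP to B3LYP-D3(BJ)/6-31G(d)//B3LYP-D3(BJ)/def2-SVP lowers the barrier, counted from the separated molecules, by 2.0 kcal/mol. Next, in electronic energy in the gas phase, the change from B3LYP-D3(BJ)/def2-SVP to ωB97X-D/def2-SVP//B3LYP-D3(BJ)/def2-SVP raises the barrier, counted from the separated molecules, by 3.7 kcal/mol. Then, in electronic energy in the gas phase, the change from B3LYP-D3(BJ)/def2-SVP to M06-2X/def2-TZVP//B3LYP-D3(BJ)/def2-SVP raises the barrier, counted from the separated molecules, by 7.5 kcal/mol.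

What does a surrounding medium do? Going from the gas phase to a conductor-like polarizable continuum model of toluene at B3LYP-D3(BJ)/def2-SVP, in electronic energy, moves the barrier, counted from the separated molecules, by 0.7 kcal/mol, which counts as about the same. With the other model of the same solvent, going from the gas phase to the SMD (solvation model based on density) continuum model of toluene at B3LYP-D3(BJ)/def2-SVP, in electronic energy, moves the barrier, counted from the separated molecules, by 0.8 kcal/mol, which counts as about the same. For acetonitrile, going from the gas phase to a conductor-like polarizable continuum model of acetonitrile at B3LYP-D3(BJ)/def2-SVP, in electronic energy, raises the barrier, counted from the separated molecules, by 1.3 kcal/mol. Finally, going from the gas phase to the SMD (solvation model based on density) continuum model of acetonitrile at B3LYP-D3(BJ)/def2-SVP, in electronic energy, moves the barrier, counted from the separated molecules, by 0.9 kcal/mol, which counts as about the same.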